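Notes to self on the vinyl shift in `C=C(C)C(N)N=O`, labelled `C=[C:9](C)[CH:1](N)[N:6]=[O:8]`. Start with what sits where. C1 is the saturated carbon in the middle: it carries one hydrogen, an amino group, the nitroso nitrogen N6 and the alkenyl carbon C9. C9 itself belongs to an isopropenyl unit, with a methyl group and a terminal methylene on it. N6 is doubly bonded to O8 and has nothing else attached besides C1.

The product is `C=[C:9](C)/[N+:6]([O-:8])=[CH:1]/N`. Reading the two drawings against each other: C9-N6 forms and C1-C9 breaks, so the isopropenyl group moves from carbon to the neighbouring nitrogen. C1-N6 rises to a double bond, and N6-O8 drops to a single bond, leaving a formal plus on N6 and a formal minus on O8. The amino group stays on C1 throughout.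

At the saddle point C1, N6 and C9 form a three-membered ring, and N6-O8 lies outside that ring.

Questions to carry along. How high is the climb for this shift? What does each level give for it, and for the reaction energy, when the structures stay those of the one optimisation?

Convention before any energy: barriers are counted from the minimum at the reactant end of the path; unless something else is named they are given in electronic energy, in the gas phase, at B3LYP-D3(BJ)/def2-SVP.

For the geometry's own level, the calculation finds a barrier of 30.8 kcal/mol in electronic energy above the minimum at the reactant end of the path at B3LYP-D3(BJ)/def2-SVP in the gas phase. The two end minima are separated by a reaction energy in electronic energy between the minima at the two ends of the path at B3LYP-D3(BJ)/def2-SVP in the gas phase that comes to -14.2 kcal/mol.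

Now the single points, starting with the level nearest in name. This one yields a barrier of 30.4 kcal/mol in electronic energy above the minimum at the reactant end of the path at B3LYP/def2-SVP//B3LYP-D3(BJ)/def2-SVP in the gas phase. As for the shift, set against B3LYP-D3(BJ)/def2-SVP, B3LYP/def2-SVP//B3LYP-D3(BJ)/def2-SVP moves the barrier, counted from the minimum at the reactant end of the path, by 0.4 kcal/mol, which counts as about the same, both in electronic energy in the gas phase. Its companion number is a reaction energy in electronic energy between the minima at the two ends of the path at B3LYP/def2-SVP//B3LYP-D3(BJ)/def2-SVP in the gas phase that comes to -14.8 kcal/mol.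

Next in line come the two levels with the other basis set. One of them has a barrier of 32.0 kcal/mol in electronic energy above the minimum at the reactant end of the path at M06-2X/def2-TZVP//B3LYP-D3(BJ)/def2-SVP in the gas phase. Set against B3LYP-D3(BJ)/def2-SVP, M06-2X/def2-TZVP//B3LYP-D3(BJ)/def2-SVP raises the barrier, counted from the minimum at the reactant end of the path, by 1.2 kcal/mol, both in electronic energy in the gas phase. Alongside stands a reaction energy in electronic energy between the minima at the two ends of the path at M06-2X/def2-TZVP//B3LYP-D3(BJ)/def2-SVP in the gas phase that comes to -12.8 kcal/mol.

The remaining level comes out with a barrier of 33.4 kcal/mol in electronic energy above the minimum at the reactant end of the path at ωB97M-V/def2-TZVP//B3LYP-D3(BJ)/def2-SVP in the gas phase, and for the two ends I note a reaction energy in electronic energy between the minima at the two ends of the path at ωB97M-V/def2-TZVP//B3LYP-D3(BJ)/def2-SVP in the gas phase that comes to -10.1 kcal/mol. Set against B3LYP-D3(BJ)/def2-SVP, ωB97M-V/def2-TZVP//B3LYP-D3(BJ)/def2-SVP raises the barrier, counted from the minimum at the reactant end of the path, by 2.6 kcal/mol, both in electronic energy in the gas phase.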